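The bonds to be made and broken are read from the reaction as drawn: `COC(=O)[c:4]1c(=O)o[cH:8][cH:1][cH:6]1.CO/[CH:3]=[CH:2]/C>>COC(=O)[C@:4]12C(=O)O[C@H:8]([CH:1]=[CH:6]1)[C@@H:3](OC)[C@@H:2]2C`. The step drawn here, read from left to right, is a Diels-Alder reaction of a 2-pyrone with an alkene. C4-C2 forms and C8-C3 forms, each new bond joining a ring carbon of the pyrone to a carbon of the alkene, and no bond breaks outright. C4-C6 drops to a single bond, C1-C8 drops to a single bond, and C2-C3 drops to a single bond, whereas C6-C1 rises to a double bond. The pyrone `COC(=O)[c:4]1[cH:6][cH:1][cH:8]oc1=O` has a ring oxygen, and its lactone carbonyl carbon stands between that oxygen and C4. C4 carries a methyl ester group, C8 is bonded to the ring oxygen, and C8, C1 and C6 carry one hydrogen each. The alkene `C/[CH:2]=[CH:3]/OC` has a methoxy group and one hydrogen on C3, and a methyl group and one hydrogen on C2, with the methoxy and methyl groups trans across the double bond as drawn. The methyl-bearing C2 is the partner of C4, and the methoxy-bearing C3 is the partner of C8. The product `COC(=O)[C@@:4]12[CH:6]=[CH:1][C@@H:8](OC1=O)[C@@H:3](OC)[C@@H:2]2C` is a bicyclic lactone with C4 and C8 as its bridgeheads, linked by three two-atom bridges: the lactone carbonyl carbon with the ring oxygen, C6 with C1, and C2 with C3. In it, C4 has four carbon neighbours: the ester carbon, the lactone carbonyl carbon, C6 and C2. C8 has the ring oxygen, one hydrogen, C1 and C3 as neighbours. The product is drawn with a defined configuration at C4, C8, C3 and C2. Electronic energies in the gas phase are used throughout; reaction energies are differences between the separate, relaxed molecules of the two sides; the two levels differ in how the energy is computed, not in the structures: the geometries are those of B3LYP-D3(BJ)/def2-SVP. The reaction energy of this step is -10.7 kcal/mol at B3LYP/def2-SVP, -21.8 kcal/mol at B3LYP-D3(BJ)/def2-SVP, a shift of -11.1 kcal/mol. Among the 317 steps counted for this class, shifts run from -12.2 kcal/mol to -8.8 kcal/mol in eight cases of ten, with a median of -10.4 kcal/mol; this step is among those counted and lies inside that span. As to a further step of the class, its reaction energy at B3LYP/def2-SVP less 10.4 kcal/mol stands for the one at B3LYP-D3(BJ)/def2-SVP, usually to within 1.8 kcal/mol, that span's farthest reach from its median; it is the shift's spread that the margin measures: how near either level comes to the true value is another matter. Applied to this step, the rule turns -10.7 kcal/mol into -21.1 kcal/mol (less 10.4 kcal/mol); the value computed at B3LYP-D3(BJ)/def2-SVP is -21.8 kcal/mol; the two values lie 0.7 kcal/mol apart, inside the margin.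

How often such an estimate holds was counted on some computed cases of the class; for further cases it may hold less often.

B3LYP-D3(BJ)/def2-SVP puts this step's reaction energy too high: on the same geometries ωB97M-V/def2-TZVP gives -28.8 kcal/mol.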